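`COC(=O)[CH:7]=[N+:1]=[N-:3].C[C:4]#[C:9]Br>>COC(=O)[C@@H:7]1[N:1]=[N:3][C:9](Br)=[C:4]1C`

`COc1ccc([CH:7]=[N+:1]=[N-:3])cc1.C[C:4]#[C:9]Br>>COc1ccc([C@@H:7]2[N:1]=[N:3][C:9](Br)=[C:4]2C)cc1`

Read from left to right, both reactions drawn here are of one class: each is a 1,3-dipolar cycloaddition of a diazo compound to an alkyne.

The alkyne is the same in both reactions: C4 carries a methyl group, C9 carries a bromine atom, and a triple bond joins the two carbons. The diazo unit is also common to both: C7 bears one hydrogen and is double-bonded to N1, which has a formal positive charge, and N1 is double-bonded to the terminal N3, which has a formal negative charge. In each reaction two bonds form, C7-C4 and N3-C9, joining C7 to the methyl-bearing alkyne carbon and N3 to the bromine-bearing one. C7-N1 drops to a single bond, C4-C9 drops to a double bond, and no bond breaks outright. The one group that is changed sits on C7, an atom that gains a bond. In the methoxycarbonyl member it is an ester group, attached to C7 through its carbonyl carbon. In the 4-methoxyphenyl member it is a benzene ring, attached to C7 through a ring carbon, with a methoxy group on the ring carbon opposite. Both products are neutral rings of five atoms, C7, N1, N3, C9 and C4, with a double bond N1-N3 and a double bond C4-C9. In each, C7 is now a saturated ring carbon bearing hydrogen and the changed group.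

One set of geometries, from B3LYP-D3(BJ)/def2-SVP, serves both levels; all barriers here are electronic energies in the gas phase; the zero of both barriers is the separated molecules; a gap is called only where it is larger than 1.0 kcal/mol. At B3LYP/def2-SVP one finds a barrier of 24.1 kcal/mol for the methoxycarbonyl member and of 21.5 kcal/mol for the 4-methoxyphenyl member; the gap is 2.6 kcal/mol, and the lower barrier is the 4-methoxyphenyl member's. At B3LYP-D3(BJ)/def2-SVP the calculation gives 16.6 kcal/mol for the methoxycarbonyl member and 13.1 kcal/mol for the 4-methoxyphenyl member: the two lie 3.5 kcal/mol apart, and the 4-methoxyphenyl member has the lower barrier. The barriers move by -7.5 kcal/mol for the methoxycarbonyl member and by -8.4 kcal/mol for the 4-methoxyphenyl member between B3LYP/def2-SVP and B3LYP-D3(BJ)/def2-SVP; the gap, the 4-methoxyphenyl member's barrier less the methoxycarbonyl member's, goes from -2.6 kcal/mol to -3.5 kcal/mol: a move of 0.9 kcal/mol. Among 327 counted pairs that 313 reactions of the class form, a barrier's move has a median size of 6.9 kcal/mol, a gap's move one of 0.7 kcal/mol, and eight of ten gaps move by no more than 1.8 kcal/mol; where the gap is called at B3LYP/def2-SVP, in 238 pairs, the order holds at B3LYP-D3(BJ)/def2-SVP in 184, turns in 11 and is too close to call in 43; the count holds this pair too. If a further pair of this class is in question, the gap at B3LYP-D3(BJ)/def2-SVP is estimated as the gap at B3LYP/def2-SVP, plus or minus 1.8 kcal/mol in eight cases of ten; against a gap's 0.7 kcal/mol, a barrier's own median move is 6.9 kcal/mol: twice as much or more; how true either level is lies outside these numbers. This pair's gap moves by 0.9 kcal/mol, within the 1.8 kcal/mol that eight of ten keep; the pair's order holds: the 4-methoxyphenyl member has the lower barrier at B3LYP/def2-SVP and at B3LYP-D3(BJ)/def2-SVP.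

How often such an estimate holds was counted on some computed cases of the class; for further cases it may hold less often.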